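`C[S@:4](=O)[O:7][CH2:6][C:2]#[C:3]c1ccccc1>>C[S:4](=O)(=[O:7])[C:3](c1ccccc1)=[C:2]=[CH2:6]`

`CC(=O)c1ccc([C:3]#[C:2][CH2:6][O:7][S@@:4](C)=O)cc1>>CC(=O)c1ccc([C:3](=[C:2]=[CH2:6])[S:4](C)(=O)=[O:7])cc1`

The pair shown is made of two reactions of a single class: from left to right as drawn, a [2,3] rearrangement of a propargyl sulfinate to an allenyl sulfone each time.

The phenyl member and the 4-acetylphenyl member, drawn in that order, share one reacting skeleton with the same atom labels. In both, the methylene carbon C6 is bonded to the alkyne carbon C2 and to O7, and O7 is bonded to the sulfur S4, which also bears a methyl group and a doubly bonded oxygen. The left-hand side of each reaction is a propargyl sulfinate, with S4 drawn as a stereocentre and C3 bonded to an aryl group and triply bonded to C2. The right-hand side is an allenyl sulfone, in which C6, C2 and C3 make up the allene, C6 is a terminal methylene, and S4 is a sulfone sulfur on C3. The bond C3-S4 forms, and C6-O7 breaks. C3-C2 is triple on the left-hand side and double on the right-hand side. C2-C6 is single on the left-hand side and double on the right-hand side, and O7-S4 is likewise single on the left-hand side and double on the right-hand side. The one group that is changed is the aryl group on C3: a plain phenyl ring in the phenyl member, and a phenyl ring carrying an acetyl group at the para position in the 4-acetylphenyl member. On each side the ring is attached directly to C3, an atom whose bonds change. The acetyl group stands further off, on the ring carbon opposite that attachment.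

Right-hand side less left-hand side, taken between the reactant and the product, each at its lowest located minimum: that is either member's reaction energy; neither the kind of energy nor the medium changes: each number is an electronic reaction energy in the gas phase; reactants and products keep the structures optimised at B3LYP-D3(BJ)/def2-SVP, at whichever level their energy is computed; two reaction energies within 1.0 kcal/mol of each other are too close to call; otherwise the more negative one is named as the lower. Taken at B3LYP-D3(BJ)/def2-SVP, the reaction energy is 1.7 kcal/mol in the phenyl member's case and 1.7 kcal/mol in the 4-acetylphenyl member's: to the tenth the two values agree, too close to call. The phenyl member has a reaction energy of -10.9 kcal/mol at ωB97M-V/def2-TZVP, the 4-acetylphenyl member one of -12.0 kcal/mol: the 4-acetylphenyl member is lower in reaction energy by 1.1 kcal/mol. Run the 4-acetylphenyl member's reaction forwards and the phenyl member's backwards, on paper: the energy of that exchange is the 4-acetylphenyl member's reaction energy less the phenyl member's. From B3LYP-D3(BJ)/def2-SVP to ωB97M-V/def2-TZVP, -12.6 kcal/mol is the shift of the phenyl member's reaction energy and -13.7 kcal/mol that of the 4-acetylphenyl member's: the difference goes from 0.0 kcal/mol to -1.1 kcal/mol, a change of 1.1 kcal/mol. Within the class (39 counted pairs from 33 reactions), a reaction energy shifts by 12.5 kcal/mol in the median, a difference by 0.4 kcal/mol (sizes only); eight in ten differences change by 1.3 kcal/mol at most; ranking is possible at B3LYP-D3(BJ)/def2-SVP for 13 pairs: at ωB97M-V/def2-TZVP the ranking comes out the same in 8, opposite in none, too close to call in 5; this pair was itself counted. In the case of one more pair from this class, estimate the difference at ωB97M-V/def2-TZVP by the one at B3LYP-D3(BJ)/def2-SVP; eight times out of ten the two lie within 1.3 kcal/mol; the ranking is kept in 8 of 13 ranked pairs; single reaction energies are shifted at least twice as much, 12.5 kcal/mol against 0.4 kcal/mol in the median; agreement between the two settings is counted; the accuracy of either level is a separate matter. In this pair the difference changes by 1.1 kcal/mol, within the rule's 1.3 kcal/mol; no ranking can be given at B3LYP-D3(BJ)/def2-SVP; at ωB97M-V/def2-TZVP the 4-acetylphenyl member is the lower.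

How often such an estimate holds was counted on some computed cases of the class; for further cases it may hold less often.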